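`C=C[CH:3](C)[C-:1]=[NH2+:7]`

Two bonds have to be dealt with before anything else is asked: C1-H3 forms and C3-H3 breaks. The reaction, with its labels, is `C=C[CH:3](C)[C-:1]=[NH2+:7]>>C=C/[C:3](C)=[CH:1]/[NH2:7]`. In the reactant `C=C[CH:3](C)[C-:1]=[NH2+:7]` the hydrogen H3 stands on C3, the carbon that also carries a methyl group and a vinyl group. Its neighbour C1 is drawn with a negative formal charge and a double bond to N7, which is drawn with a positive one. In the product `C=C/[C:3](C)=[CH:1]/[NH2:7]` the same hydrogen stands on C1, both formal charges are gone, and the drawing has changed around it: C3-C1 rises to a double bond, and N7-C1 drops to a single bond. H3 travels from one carbon to the carbon directly beside it, so the reacting atoms C1, C3 and H3 close a ring of three atoms at the transition state.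

That is all the drawings can tell. What has to be known beyond them? Where do the atoms stand near the reactant end of the path, and what is the energy there? Where on the path does the transition state lie, and how high is it? At which point of the path does each of the two bonds to H3 reach the midpoint of its change? Does the path run in one go, or does it pause somewhere? And where do the atoms stand, and at what energy, near the product end?

None of these can be answered until the terms are fixed. On the energies, barriers are counted from the minimum at the reactant end of the path; unless something else is named they are given in electronic energy, in the gas phase, at B3LYP-D3(BJ)/def2-SVP. On the bonding measures, the charges are IAO charges and the bond orders are of Wiberg's kind, in the IAO basis.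

Start at the reactant end, with an eye on the distance from H3 to each of its two carbons. The calculation finds that at 7% of the stretch of the path in which the bonds change the electronic energy at B3LYP-D3(BJ)/def2-SVP in the gas phase is 7.1 kcal/mol above the minimum at the reactant end of the path, with C1-H3 at 1.78 Å (bond order 0.07), C3-H3 at 1.13 Å (0.82).

The next thing to look for is the top of the path. According to the calculation, the transition state lies at 55% of the stretch of the path in which the bonds change. A position alone says nothing on the state of the bonds there, and on that score judged by how far the bond changes have come, the transition state is central.

Now the two bonds to H3, each asked separately. In the calculation, C3-H3 reaches half of its change at 53% of the stretch of the path in which the bonds change. For the other bond the calculation finds that C1-H3 reaches half of its change at 56% of that stretch.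

Is there any break in the journey of H3? As to the form of the profile, the path has a single stage.

How high is the top? The calculation gives a barrier of 22.6 kcal/mol in electronic energy above the minimum at the reactant end of the path at B3LYP-D3(BJ)/def2-SVP in the gas phase. A sceptic asks for a second opinion on the same geometries, and that comes out as a barrier of 24.3 kcal/mol in electronic energy above the minimum at the reactant end of the path at ωB97M-V/def2-TZVP//B3LYP-D3(BJ)/def2-SVP in the gas phase.

What remains is the product end, where the same two distances from H3 are the thing to inspect again. There the calculation finds that at 95% of the stretch of the path in which the bonds change the electronic energy at B3LYP-D3(BJ)/def2-SVP in the gas phase is -0.6 kcal/mol above the minimum at the reactant end of the path, with C1-H3 at 1.13 Å (bond order 0.87), C3-H3 at 1.75 Å (0.06).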